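Start with what the forecaster could see, and what was hidden from it. It had the drawn structures: the alcohol `OCC1COC1` on one side, dihydrogen and the aldehyde `O=CC1COC1` on the other. It was told which bonds change. It had no energy, no length and no bond order from any calculation.

Read the labelled reaction yourself: `C1OCC1[CH2:1][OH:7]>>[H][H].C1OCC1[CH:1]=[O:7]`. The hydroxyl group hangs on C1, and C1 is attached to a carbon of the oxetane, a ring of four atoms as drawn. C1-H1 breaks, O7-H7 breaks, and H7-H1 forms as the bond of the departing dihydrogen. Which atoms take part? C1, O7, H7 and H1, and nothing else.

Now the forecast. The forecaster reasoned that the oxetane ring takes no part in the bond changes and could be treated as a spectator. It expected the energetics of a plain primary alcohol giving up hydrogen. The forecaster argued that two sigma bonds would have to break in an arrangement with poor orbital overlap, and that the two hydrogens would meet with unfavourable alignment. It thought that no lone pair and no pi system could help. The barrier should therefore be costly, in the forecaster's view.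

What about the geometry? The forecaster pictured the new bond between the hydrogens as already short but still stretched against free dihydrogen. It expected the bond from carbon to hydrogen to be well extended. The forecaster concluded that the transition state would look like the products, and that it should be called late.

Now turn to the calculation, and begin with the geometry, as you would when sketching the saddle point. The reacting atoms close a ring of four atoms there. Where does the carbon-hydrogen bond begin? The optimised alcohol has C1-H1 measuring 1.11 Å at the reactant end of the path. The saddle point shows C1-H1 measuring 1.50 Å at the transition state. The forecast of 1.50 Å for C1-H1 came out exactly right, which counts as a hit.

And the two hydrogens? In the optimised saddle point you find H7-H1 measuring 1.02 Å, and the finished molecule has H7-H1 measuring 0.76 Å at the product end of the path. On this distance, the blind forecast of 0.95 Å for H7-H1 at the transition state came out 0.07 Å too short, which counts as a hit.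

The third bond, from oxygen to hydrogen, goes from O7-H7 measuring 0.97 Å at the reactant end of the path to O7-H7 measuring 1.37 Å at the transition state. The vibration that carries the molecule over the top has a single imaginary frequency of 2203i cm-1.

How high is the top? You need a convention before any energy is named: barriers are counted from the minimum at the reactant end of the path; unless something else is named they are given in electronic energy, in the gas phase, at ωB97M-V/def2-TZVP//B3LYP-D3(BJ)/def2-SVP. The climb from the alcohol comes out as a barrier of 91.0 kcal/mol in electronic energy above the minimum at the reactant end of the path at ωB97M-V/def2-TZVP//B3LYP-D3(BJ)/def2-SVP in the gas phase. For the height, the blind forecast of 84.0 kcal/mol for the barrier in electronic energy above the minimum at the reactant end of the path at ωB97M-V/def2-TZVP//B3LYP-D3(BJ)/def2-SVP in the gas phase came out 7.0 kcal/mol too low.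

One question is left: how far have the bonds come at the top? A word on terms: by bond order is meant the Wiberg bond order in the IAO basis, by charge the IAO charge, at B3LYP-D3(BJ)/def2-SVP. Take the bonds one at a time. H7-H1 stands at 27% of its change in bond order at the transition state. C1-H1 stands at 61% of its change in bond order. O7-H7 stands at 79% of its change in bond order. If you want one figure for the whole set, on average the three forming and breaking bonds stand at 56% of their change in bond order. As to where that places the top of the path, the blind forecast that the transition state would be late does not hold: the saddle point is central.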